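I read the drawing before anything else: `C[C@H]1NC/[C:8]1=[N:5]\[OH:6]>>C[C@H]1NC[C+:8]1[NH:5][O-:6]`. The reactant is `C[C@H]1NC/[C:8]1=[N:5]\[OH:6]`. C8 is a ring carbon of a four-membered ring. That ring also holds a nitrogen, a methylene group and a carbon that bears a methyl group. C8 is doubly bonded to N5 outside the ring. N5 carries O6, and O6 carries H6. That is the whole reacting corner.

Which bonds have to change? I compare the two drawings. O6-H6 breaks. N5-H6 forms. In the product drawing C8 has a formal positive charge and O6 a formal negative one, and C8-N5 drops to a single bond. N5 and O6 are bonded to each other, so H6 changes between neighbours. The reacting atoms N5, O6 and H6 make a ring of three atoms at the saddle point. I commit to that picture.

What would one expect from the structures alone? The forecaster reasoned that a hydrogen bridging two directly bonded atoms would force pinched angles, and that both partial bonds would be stretched beyond their normal lengths. It reasoned that the product separates charge with nothing around to stabilise it, so the product should lie above the reactant. The forecaster judged that the lone pair of the ring nitrogen could soften the cost of the cation (probably a mistake, since saturated carbons separate that nitrogen from C8 and the lone pair conjugated with C8 is that of N5), but that the small ring would resist the geometry a cation wants. The barrier was therefore expected to be high. The forecaster inferred that the saddle point should look like the product, with the new bond to N5 expected to be already fairly short and the old bond to O6 expected to be lengthened. It guessed that the forming bond would be further advanced than the breaking one.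

Now the geometry. How long are the two bonds to H6? The calculation gives lengths of 1.12 Å for N5-H6 and 1.29 Å for O6-H6 at the transition state. For reference, it has O6-H6 at 0.96 Å in the reactant as the data set optimised it, and N5-H6 at 1.03 Å in the product as the data set optimised it. On the forming bond: the blind forecast of 1.20 Å for N5-H6 at the transition state came out 0.08 Å too long, which counts as a hit. On the breaking bond: the forecast of 1.30 Å for O6-H6 came out 0.01 Å too long, which counts as a hit.

How far has each bond come? I need a convention here: charges are IAO charges and bond orders are Wiberg bond orders in the IAO basis, at B3LYP-D3(BJ)/def2-SVP on the data set's geometries. The calculation finds that N5-H6 stands at 64% of its change in bond order at the transition state, and that O6-H6 stands at 74% of its change in bond order. The blind forecast that N5-H6 would be further along than O6-H6 at the transition state is one that these numbers lean against: they put O6-H6 ahead, though not by enough on every measure for a firm call. For the pair, on average the two forming and breaking bonds stand at 69% of their change in bond order at the transition state. On where the saddle point stands between the two sides: this is a late transition state. The double bond next door is my next question, and the calculation shows C8-N5 with a bond order of 1.72 at the transition state.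

Where does the charge sit? The calculation puts O6 with a charge of -0.43 e in the reactant as the data set optimised it beside O6 with a charge of -0.55 e at the transition state. For the hydrogen it gives H6 with a charge of 0.39 e.

Only now the energies. The convention: unless something else is named, an energy here is an electronic energy at ωB97X-D3/def2-TZVP in the gas phase, and a barrier is counted from the reactant as the data set optimised it. The energies at ωB97X-D3/def2-TZVP are those of the data set of Grambow, Pattanaik and Green; the set checked that the motion of the imaginary mode fits the bonds that change and reports no path followed down from the saddle point; bond orders, charges and any energy named at B3LYP-D3(BJ)/def2-SVP are ours, on the data set's geometries. How high is the climb? The calculation gives a barrier of 57.9 kcal/mol in electronic energy at ωB97X-D3/def2-TZVP in the gas phase (above the reactant as the data set optimised it). On that number: the blind forecast of 45.0 kcal/mol for the barrier in electronic energy at ωB97X-D3/def2-TZVP in the gas phase (above the reactant as the data set optimised it) came out 12.9 kcal/mol too low. How do the two sides compare? The calculation gives a reaction energy of 13.1 kcal/mol in electronic energy at ωB97X-D3/def2-TZVP in the gas phase (between the two sides as the data set optimised them). For the way back it gives a reverse barrier of 44.8 kcal/mol in electronic energy at ωB97X-D3/def2-TZVP in the gas phase (above the product as the data set optimised it).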